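Which bonds change in the step `C1[CH:6]=[CH:8][CH:1]=[CH:7]1.C[C:2](C)=[S:9]>>C[C:2]1(C)[C@H:6]2C[C@H:7]([CH:1]=[CH:8]2)[S:9]1`, and where does the step stand in its class?

As drawn, from left to right, this step is a hetero-Diels-Alder reaction of a diene with a thiocarbonyl compound.

In the diene, cyclopentadiene, `[CH:8]1=[CH:6]C[CH:7]=[CH:1]1`, the reacting atoms C6 and C7 each carry one hydrogen, and both are bonded to the one methylene group of the ring. Its double bonds are C6-C8 and C1-C7, joined by the single bond C8-C1. In thioacetone, `C[C:2](C)=[S:9]`, the reacting carbon C2 carries two methyl groups and is double-bonded to S9, which carries no other group. The product is `C[C:2]1(C)[S:9][C@H:7]2[CH:1]=[CH:8][C@@H:6]1C2`. Two bonds form: C6-C2 forms and C7-S9 forms. C2-S9 drops to a single bond, C6-C8 drops to a single bond, and C1-C7 drops to a single bond, while C8-C1 rises to a double bond. The product is bicyclic, a six-membered ring spanned by the methylene group.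

The energies are electronic, in the gas phase; reaction energies are differences between the separate, relaxed molecules of the two sides; the two levels differ in how the energy is computed, not in the structures: the geometries are those of B3LYP-D3(BJ)/def2-SVP.

This step's reaction energy is -25.5 kcal/mol at B3LYP-D3(BJ)/def2-SVP and -19.9 kcal/mol at B3LYP-D3(BJ)/def2-TZVP: a shift of +5.6 kcal/mol.

Within the class, over 160 counted steps, the median shift is +5.4 kcal/mol, with eight of ten between +4.4 kcal/mol and +6.3 kcal/mol; among those counted, this step lies inside that span.

On a further step of the class, its reaction energy at B3LYP-D3(BJ)/def2-SVP plus 5.4 kcal/mol stands for the one at B3LYP-D3(BJ)/def2-TZVP; 1.0 kcal/mol is the margin, that span's farthest reach from its median; the margin tells how well the one level can stand in for the other in this class, not how accurate either is.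

On this step: -25.5 kcal/mol plus 5.4 kcal/mol gives -20.1 kcal/mol; the value computed at B3LYP-D3(BJ)/def2-TZVP is -19.9 kcal/mol, 0.2 kcal/mol away, inside the margin; without the median shift the two values lie 5.6 kcal/mol apart. B3LYP-D3(BJ)/def2-TZVP puts this step's reaction energy too high: on the same geometries ωB97M-V/def2-TZVP gives -27.9 kcal/mol.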